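Two bonds have to be made in `C1CC1[N+:5](=[CH2:2])[O-:6].C1C[CH:9]=[CH:4]O1>>C1C[C@@H:9]2[CH2:2][N:5](C3CC3)[O:6][C@@H:4]2O1`: C2-C9 and O6-C4. C2-N5 drops to a single bond and C9-C4 drops to a single bond. The step drawn here, read from left to right, is a 1,3-dipolar cycloaddition of a nitrone to an alkene.

Look at what each molecule brings. The nitrogen N5 carries a three-membered carbon ring that stays untouched from start to finish, and its other neighbours are the methylene end C2 and the oxygen O6. The alkene is part of a five-membered ring, and C4 is the alkene carbon bonded to the ring oxygen, so O6 ends up on a carbon that already has an oxygen on it. The product has a new five-membered ring made of C2, N5, O6, C4 and C9, and it shares C9 and C4 with the old ring. The transition state is exo, and its reacting atoms form a ring of five atoms.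

As someone who has to decide whether to set this up, I have three things to ask. How high is the barrier? How far does that figure move from one kind of energy to the next? And where does the step end up?

For the figures that answer them, here the level is ωB97M-V/def2-TZVP//B3LYP-D3(BJ)/def2-SVP in the gas phase, energies are told in electronic energy and a barrier is measured from the separated molecules, save where something else is named. On that footing the saddle point has a barrier of 12.4 kcal/mol above the separated molecules, in electronic energy at ωB97M-V/def2-TZVP//B3LYP-D3(BJ)/def2-SVP in the gas phase. That is the bare number, the one I start from.

Now I go through the corrections one at a time, keeping the same saddle point throughout. The zero-point correction brings a barrier of 13.8 kcal/mol above the separated molecules, in electronic energy with zero-point energy at ωB97M-V/def2-TZVP//B3LYP-D3(BJ)/def2-SVP in the gas phase. With enthalpy in place, the step shows a barrier of 13.2 kcal/mol above the separated molecules, in enthalpy at ωB97M-V/def2-TZVP//B3LYP-D3(BJ)/def2-SVP in the gas phase.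

Then comes the number I reach for when I think about rate. The free energy of activation is the gap in free energy between the saddle point and the starting molecules, the quantity that goes into the rate of a step. Here the step carries a barrier of 26.6 kcal/mol above the separated molecules, in free energy (harmonic, 1 atm) at ωB97M-V/def2-TZVP//B3LYP-D3(BJ)/def2-SVP in the gas phase. The barrier, counted from the separated molecules, rises by 14.2 kcal/mol when free energy (harmonic, 1 atm) takes the place of electronic energy at B3LYP-D3(BJ)/def2-SVP in the gas phase.

Low modes are the next thing to handle. Treated after Grimme, they give a barrier of 27.1 kcal/mol above the separated molecules, in free energy (low modes after Grimme, 1 atm) at ωB97M-V/def2-TZVP//B3LYP-D3(BJ)/def2-SVP in the gas phase. The standard state is the last setting on my list. With the standard state changed, the harmonic treatment gives a barrier of 24.8 kcal/mol above the separated molecules, in free energy (harmonic, 1 M) at ωB97M-V/def2-TZVP//B3LYP-D3(BJ)/def2-SVP in the gas phase. The Grimme treatment of low modes, on that same standard state, gives a barrier of 25.2 kcal/mol above the separated molecules, in free energy (low modes after Grimme, 1 M) at ωB97M-V/def2-TZVP//B3LYP-D3(BJ)/def2-SVP in the gas phase.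

Whichever figure goes in my notebook goes in with its kind of energy written beside it. That leaves the question of where the step leads.

The step has a reaction energy that comes to -25.9 kcal/mol between the minima at the two ends of the path, in electronic energy at B3LYP-D3(BJ)/def2-SVP in the gas phase. The step shows a reaction energy that comes to -32.4 kcal/mol between the minima at the two ends of the path, in electronic energy at ωB97M-V/def2-TZVP//B3LYP-D3(BJ)/def2-SVP in the gas phase.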